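`CC(=O)[N-:1][N+:7](C)=[CH2:2].N#CC[C:6]#[CH:8]>>CC(=O)[N:1]1[N:7](C)[CH2:2][C:6](CC#N)=[CH:8]1`

`CC(=O)[N-:1][N+:7](C)=[CH2:2].c1coc([C:6]#[CH:8])n1>>CC(=O)[N:1]1[N:7](C)[CH2:2][C:6](c2ncco2)=[CH:8]1`

Each of the two reactions drawn here, read from left to right, is a 1,3-dipolar cycloaddition of an azomethine imine to an alkyne.

In both the cyanomethyl member and the oxazol-2-yl member, the azomethine imine is the same molecule. Its chain of three atoms runs from N1, which carries the formal negative charge and an acetyl group, to N7, which carries the formal positive charge and a methyl group, and on to the methylene carbon C2, joined to N7 by a double bond. The partner in each member is a terminal alkyne: C8 carries hydrogen, C6 carries the substituent, and C6-C8 is a triple bond. In both members two bonds form, C2-C6 and N1-C8. C2-N7 drops to a single bond, C6-C8 drops to a double bond, and no bond breaks. The one group that differs stands on C6, an atom that gains a bond. In the cyanomethyl member it is a methylene carbon bearing a cyano group. In the oxazol-2-yl member it is a ring bonded to C6 through the carbon between the ring oxygen and the ring nitrogen. Each product holds a new five-membered ring. N1, N7, C2, C6 and C8 make up that ring, and the formal charges are gone.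

Two barriers that lie 1.0 kcal/mol or less apart count as too close to call; electronic energy and the level B3LYP-D3(BJ)/def2-SVP apply to every barrier here; no structure is optimised anew in the solvent model: the geometries are the gas-phase ones; either member's barrier starts from the separated molecules.

For the cyanomethyl member the barrier in the gas phase is 6.1 kcal/mol, for the oxazol-2-yl member it is 2.5 kcal/mol; between the two lies a gap of 3.6 kcal/mol, the oxazol-2-yl member being the lower.

The barriers in a conductor-like polarizable continuum model of acetonitrile are 9.8 kcal/mol for the cyanomethyl member and 6.5 kcal/mol for the oxazol-2-yl member; between the two lies a gap of 3.3 kcal/mol, the oxazol-2-yl member being the lower.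

With the change of medium the cyanomethyl member's barrier moves by +3.7 kcal/mol and the oxazol-2-yl member's by +4.0 kcal/mol; the oxazol-2-yl member's barrier less the cyanomethyl member's makes a gap of -3.6 kcal/mol before the change and of -3.3 kcal/mol after, a move of 0.3 kcal/mol.

Taking the counted pairs of the class together, 150 pairs of 171 reactions, the sizes of the moves have these medians: 3.3 kcal/mol for a barrier, 0.6 kcal/mol for a gap; for eight of ten gaps the move is 1.2 kcal/mol or less; of the 104 pairs whose gap is called in the gas phase, the order in the conductor-like model of acetonitrile is the same in 83, the reverse in none and too close to call in 21; this pair is among those counted.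

For a further pair of this class, take the gap in the gas phase as the estimate of the gap in the conductor-like model of acetonitrile, usually to within 1.2 kcal/mol; the barriers themselves move at least twice as far: 3.3 kcal/mol in the median against 0.6 kcal/mol; none of these numbers says how accurate the continuum model is.

This pair's own move of the gap, 0.3 kcal/mol, lies within the 1.2 kcal/mol that covers eight cases of ten; and the order stands: the lower barrier is the oxazol-2-yl member's in the gas phase and in the conductor-like model of acetonitrile.

How often such an estimate holds was counted on some computed cases of the class; for further cases it may hold less often.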